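`CC(C)O[C:8]([O:6][CH2:1][CH:4]=[CH2:7])=[CH2:2]`

What does putting a 4-nitrophenyl group in place of the isopropoxy group on C8 do to this rearrangement, and what differs at its transition state?

The isopropoxy member is drawn as `CC(C)O[C:8]([O:6][CH2:1][CH:4]=[CH2:7])=[CH2:2]>>CC(C)O[C:8](=[O:6])[CH2:2][CH2:7][CH:4]=[CH2:1]`, the 4-nitrophenyl member as `O=[N+]([O-])c1ccc([C:8]([O:6][CH2:1][CH:4]=[CH2:7])=[CH2:2])cc1>>O=[N+]([O-])c1ccc([C:8](=[O:6])[CH2:2][CH2:7][CH:4]=[CH2:1])cc1`. In both, C8 carries O6 and is double-bonded to C2, O6 is joined to C1, C1 to C4, and C4 by a double bond to C7. C2-C7 forms, O6-C1 breaks, and C1, C4, C7, C2, C8 and O6 make up the ring of six atoms. The varied group sits on C8, which is on neither of these two bonds but stands next to C2 at the forming end and next to O6 at the breaking end. In the isopropoxy member an oxygen joins the group to C8; in the other a ring carbon does, with the nitro group para to that carbon. The isopropoxy member ends as an ester, the 4-nitrophenyl member as a ketone.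

From these structures the forecaster reasoned that the isopropoxy oxygen would push electron density into C8 and support the loosening of O6-C1. It also reasoned that the 4-nitrophenyl ring would conjugate with the double bond and stabilise the starting material. It thought that this conjugation would be partly interrupted at the transition state and that the drained ring would offer little donation to C8. The forecaster expected the isopropoxy member to have the lower barrier and guessed a size for the gap between the two.

Now the two barriers. The setting, unless another is named: electronic energy, ωB97M-V/def2-TZVP//B3LYP-D3(BJ)/def2-SVP, the gas phase, with a barrier measured from the reactant at its lowest located minimum. The blind forecast that the isopropoxy member would have the lower barrier holds: the barrier in electronic energy above the reactant at its lowest located minimum at ωB97M-V/def2-TZVP//B3LYP-D3(BJ)/def2-SVP in the gas phase for the 4-nitrophenyl member, 29.4 kcal/mol, is higher than that for the isopropoxy member, 23.9 kcal/mol. On the size of the gap, the blind forecast of 4.0 kcal/mol for the gap by which the isopropoxy member would lie below the other, both barriers taken in electronic energy above the reactant at its lowest located minimum at ωB97M-V/def2-TZVP//B3LYP-D3(BJ)/def2-SVP in the gas phase, came out 1.5 kcal/mol too small, which counts as a hit. Between the two members, the barrier in electronic energy above the reactant at its lowest located minimum at ωB97M-V/def2-TZVP//B3LYP-D3(BJ)/def2-SVP in the gas phase of the isopropoxy member lies 5.5 kcal/mol below that of the 4-nitrophenyl member.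

Next come the transition states, where the six reacting atoms stand in a chair in each member. The bond orders are of Wiberg's kind, in the IAO basis, at B3LYP-D3(BJ)/def2-SVP. The varied group stands next to C2, and the next bond to ask about is C2-C7. In the optimised structures, C2-C7 at the transition state of the isopropoxy member, 2.44 Å, is longer than that bond at the transition state of the 4-nitrophenyl member, 2.30 Å. As for bond order, the share of its change in bond order that C2-C7 has made at the transition state of the 4-nitrophenyl member, 33%, is larger than that at the transition state of the isopropoxy member, 27%. The group also stands next to O6, and the next bond to ask about is O6-C1. This bond shows O6-C1 at 1.85 Å at the transition state of the isopropoxy member and O6-C1 at 1.88 Å at the transition state of the 4-nitrophenyl member. In terms of bond order, the share of its change in bond order that O6-C1 has made at the transition state of the 4-nitrophenyl member, 48%, and that at the transition state of the isopropoxy member, 46%, are about the same. Within the isopropoxy member, at the transition state of the isopropoxy member, C2-C7 is less advanced than O6-C1. The next question is where each saddle point stands along its path. The transition state of the isopropoxy member is early, and the transition state of the 4-nitrophenyl member is central.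

At the far end of the path stand the ester and the ketone. The reaction energy in electronic energy between the reactant and the product, each at its lowest located minimum at ωB97M-V/def2-TZVP//B3LYP-D3(BJ)/def2-SVP in the gas phase for the 4-nitrophenyl member, -19.7 kcal/mol, is higher than that for the isopropoxy member, -37.1 kcal/mol. A second pair of barriers completes the energies. The barrier in electronic energy above the reactant at its lowest located minimum at B3LYP-D3(BJ)/def2-SVP in the gas phase for the isopropoxy member, 18.9 kcal/mol, is lower than that for the 4-nitrophenyl member, 24.2 kcal/mol.

How does the barrier in this pair go with the C2-C7 distance at the transition state?

In this pair the lower barrier in electronic energy above the reactant at its lowest located minimum at ωB97M-V/def2-TZVP//B3LYP-D3(BJ)/def2-SVP in the gas phase goes with the longer C2-C7 distance at the transition state.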